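`CC[C:8]#[C:4]CC.Cl[B:9](Cl)[Cl:2]`

I start with what is drawn. C8 and C4 share a triple bond, and each carries one ethyl group. B9 carries three chlorines, and one of them is Cl2. The step is `CC[C:8]#[C:4]CC.Cl[B:9](Cl)[Cl:2]>>CC/[C:8](=[C:4](\CC)[Cl:2])[B:9](Cl)Cl`. On the product side, B9 sits on C8 and Cl2 sits on C4. B9 keeps two chlorines. Each ethyl group stays on its carbon. So C8-B9 forms, C4-Cl2 forms and B9-Cl2 breaks. The step drawn here, read from left to right, is a haloboration of an alkyne, boron and the halogen adding to one side over four centres.

How high is the climb? I begin with what a forecaster reasoned from the structures. The forecaster reasoned that the boron centre would be a strong acceptor and the alkyne electron-rich. The forecaster pictured a complex in which boron would lean toward one alkyne carbon. It reasoned that the chlorine would then cross through an organised four-membered ring. The ethyl groups should donate mildly into positive charge at C4. The symmetric alkyne should cost no penalty of regiochemistry. From these points the forecaster inferred a value for the barrier.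

Then the end of the road. The forecaster reasoned that one boron-chlorine bond and the weaker pi component of the triple bond would be given up. It reasoned that a strong carbon-boron bond and a carbon-chlorine bond would be gained, and that the vinyl group would conjugate with the empty orbital on boron. The forecaster concluded that the step should run clearly downhill.

Now I turn to the calculation. Barriers are counted from the separated molecules; unless something else is named they are given in electronic energy, in the gas phase, at ωB97M-V/def2-TZVP//B3LYP-D3(BJ)/def2-SVP. I compare four levels, and the barrier in electronic energy above the separated molecules in the gas phase, always with the saddle point and the minima on both sides as optimised at B3LYP-D3(BJ)/def2-SVP, comes to 4.7 kcal/mol at B3LYP-D3(BJ)/def2-SVP, 8.8 kcal/mol at B3LYP-D3(BJ)/def2-TZVP, 8.1 kcal/mol at M06-2X/6-31G(d) and 8.8 kcal/mol at ωB97M-V/def2-TZVP. On the height of the climb, the blind forecast of 17.0 kcal/mol for the barrier in electronic energy above the separated molecules at ωB97M-V/def2-TZVP//B3LYP-D3(BJ)/def2-SVP in the gas phase lies 8.2 kcal/mol over the calculated value.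

I measure each shift from the geometry's own level. Going from B3LYP-D3(BJ)/def2-SVP to B3LYP-D3(BJ)/def2-TZVP//B3LYP-D3(BJ)/def2-SVP, in electronic energy in the gas phase, raises the barrier, counted from the separated molecules, by 4.1 kcal/mol. Likewise, going from B3LYP-D3(BJ)/def2-SVP to M06-2X/6-31G(d)//B3LYP-D3(BJ)/def2-SVP, in electronic energy in the gas phase, raises the barrier, counted from the separated molecules, by 3.4 kcal/mol.

Next I wrap the molecules in a continuum. I take one medium in two models. Going from the gas phase to a conductor-like polarizable continuum model of toluene at B3LYP-D3(BJ)/def2-SVP, in electronic energy, lowers the barrier, counted from the separated molecules, by 2.8 kcal/mol, and going from the gas phase to the SMD (solvation model based on density) continuum model of toluene at B3LYP-D3(BJ)/def2-SVP, in electronic energy, lowers the barrier, counted from the separated molecules, by 1.5 kcal/mol. Then I take a second medium, again in two models. Going from the gas phase to a conductor-like polarizable continuum model of acetonitrile at B3LYP-D3(BJ)/def2-SVP, in electronic energy, lowers the barrier, counted from the separated molecules, by 5.3 kcal/mol, and going from the gas phase to the SMD (solvation model based on density) continuum model of acetonitrile at B3LYP-D3(BJ)/def2-SVP, in electronic energy, lowers the barrier, counted from the separated molecules, by 4.6 kcal/mol.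

Last, where does the step lead? I arrive at a reaction energy in electronic energy between the minima at the two ends of the path at ωB97M-V/def2-TZVP//B3LYP-D3(BJ)/def2-SVP in the gas phase that comes to -5.1 kcal/mol. I also note a reaction energy in electronic energy between the minima at the two ends of the path at B3LYP-D3(BJ)/def2-SVP in the gas phase that comes to -5.4 kcal/mol. I then take a reaction energy in electronic energy between the separate, relaxed molecules of the two sides at ωB97M-V/def2-TZVP//B3LYP-D3(BJ)/def2-SVP in the gas phase that comes to -14.3 kcal/mol. The blind forecast of -24.0 kcal/mol for the reaction energy in electronic energy between the separate, relaxed molecules of the two sides at ωB97M-V/def2-TZVP//B3LYP-D3(BJ)/def2-SVP in the gas phase lies 9.7 kcal/mol under the calculated value.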